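Start with the groups on the reacting atoms, as drawn: `C/[CH:1]=[S+:6]/[O-:9].O=C(c1ccco1)[CH:4]=[CH2:2]>>C[C@@H:1]1[S:6][O:9][CH2:2][C@@H:4]1C(=O)c1ccco1`. The step drawn here, read from left to right, is a 1,3-dipolar cycloaddition of a sulfine (a thiocarbonyl oxide) to an alkene.

In the sulfine `C/[CH:1]=[S+:6]/[O-:9]`, C1 carries a methyl group and one hydrogen and is double-bonded to S6. S6 has a single bond to O9, and O9 is terminal. The formal charges sit on these two heteroatoms: plus on S6, minus on O9. The alkene `[CH2:2]=[CH:4]C(=O)c1ccco1` is a vinyl ketone. C2 is a bare methylene end with two hydrogens. C4 carries one hydrogen and the carbonyl carbon, and that carbonyl carbon is bonded on its other side to a furan ring, at the ring carbon next to the furan oxygen. The carbonyl group therefore stands directly on C4, and C2 bears hydrogens alone. Neither the carbonyl group nor the furan ring holds a labelled atom.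

Two bonds form between the molecules. C1-C4 forms, joining the sulfine carbon to the alkene carbon that bears the ketone. O9-C2 forms, joining the sulfine oxygen to the methylene end. C1-S6 drops to a single bond, and C4-C2 drops to a single bond.

The product `C[C@@H:1]1[S:6][O:9][CH2:2][C@@H:4]1C(=O)c1ccco1` has no formal charges. New in it is a saturated five-membered ring of one sulfur, one oxygen and three carbons, with the sulfur and oxygen adjacent. The methyl group on C1 and the furyl ketone on C4 are now ring substituents on neighbouring carbons, and both of these carbons are stereocentres as drawn.

Geometries from B3LYP-D3(BJ)/def2-SVP; on them electronic energies in the gas phase, barriers from the complex of the two partners. Counted from the separated molecules this step's barrier at B3LYP-D3(BJ)/def2-SVP is 1.8 kcal/mol: the two first bind to a complex 8.6 kcal/mol below them, and it is from that complex that the climb to the saddle point starts; so the barriers here count from it. The depth of the complex is no sharp number here: in a double-zeta basis close partners borrow each other's basis functions, and that lowers both the complex and the transition state by a few kcal/mol against the separated molecules. At B3LYP-D3(BJ)/def2-SVP this step's barrier is 10.4 kcal/mol, at B3LYP-D3(BJ)/def2-TZVP 16.6 kcal/mol: a move by +6.2 kcal/mol. The 450 steps of its class computed alike show +5.7 kcal/mol in the median for that change, eight of ten between +4.5 kcal/mol and +6.9 kcal/mol: this step lies inside that span. For a next step of this class computed alike: add the class's median to the barrier at B3LYP-D3(BJ)/def2-SVP and allow for 1.2 kcal/mol: in eight of ten or more of these steps the sum lay that near the barrier at B3LYP-D3(BJ)/def2-TZVP. For this step too the sum came within the allowance: 16.1 kcal/mol, 0.5 kcal/mol from its barrier at B3LYP-D3(BJ)/def2-TZVP; with nothing added the two barriers lie 6.2 kcal/mol apart; this step is itself among the 450 steps counted.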